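The forecaster saw `c1(OC)ccc([C@H]2N([C@H](c3ccc(OC)cc3)[C@H](C(=O)[C@H]2C)C)C(=O)[CH2:6][Cl:7])cc1.O=C(C)N[C@H](C(=O)NC)C[S-:5]>>c1c(ccc([C@@H]2[C@@H](C([C@@H]([C@H](N2C([CH2:6][S:5]C[C@@H](C(NC)=O)NC(C)=O)=O)c2ccc(cc2)OC)C)=O)C)c1)OC.[Cl-:7]` and reasoned that S5 should attack C6 from the side opposite Cl7.

In kind, the step is a displacement of chloride from a chloroacetamide by a thiolate.

Read the drawing with me. S5 carries the formal negative charge, and C6 is a methylene carbon bonded to Cl7 and to the amide carbonyl carbon. Two bonds change: C6-S5 forms and C6-Cl7 breaks.

What would you make of that carbonyl group? The forecaster reasoned that its low-lying acceptor orbital should mix with the breaking carbon-chlorine bond and help delocalise charge. The forecaster judged that a primary carbon should be fairly open to attack. The forecaster argued that a localised thiolate and a good leaving group should make the step clearly exothermic, and that the intrinsic barrier should therefore be small.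

What pulls the other way? In the forecaster's view, the thiolate should be well stabilised by its own amide contacts and by contacts with the substrate, and part of that stabilisation should be lost as charge spreads toward chlorine. The forecaster concluded that the barrier should reflect both effects.

And the geometry? The forecaster reasoned that an exothermic step should have a somewhat early transition state, with the carbon-chlorine bond stretched from its length in the reactant. The forecaster reasoned that large, soft sulfur should begin to bond at a long distance, so that the forming bond should stay long in comparison with the product.

Now to the numbers. Both energies and geometries stem from OrbMol v2, which is a neural network potential. Barriers count from the complex of both partners, as gas-phase electronic energy, save where noted.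

How high is the climb, then? The calculation arrives at a barrier that comes to 11.5 kcal/mol. The blind guess of 10.0 kcal/mol for the barrier turned out 1.5 kcal/mol too low. The path was traced from a single starting conformer.

Now look at the transition state itself. Charges and Wiberg bond orders are from GFN2-xTB. You find a C6-S5 bond order of 0.37 in the transition state and a C6-Cl7 bond order of 0.51.

And the two molecules, taken one at a time? The cysteine thiolate has given up charge at the saddle point, and the substrate has taken up charge at the transition state.

What about the distances? Take the sulfur side. The optimised structures have C6-S5 measuring 1.81 Å at the path's end and C6-S5 measuring 2.50 Å at the saddle. The forecast of 2.52 Å for C6-S5 came out 0.02 Å too long.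

And the chlorine side? Here you read C6-Cl7 measuring 1.80 Å at the reactant end of the path and C6-Cl7 measuring 2.17 Å in the transition structure. The guess of 2.22 Å for C6-Cl7 was 0.05 Å too long. The potential approximates ωB97M-V in def2-TZVPD.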